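In `[CH-:1]=[NH2+:9].NOC[CH3:5]>>NOC[CH2:5][CH2:1][NH2:9]`, C1-H5 and C1-C5 have to be made and C5-H5 has to be broken. A class means here the same pattern of bonds that form, break or change their order, between the same elements; its members are steps of two public data sets, computed anew.

One reactant, `[CH-:1]=[NH2+:9]`, has two heavy atoms. C1 bears one hydrogen and a formal negative charge, N9 bears two hydrogens and a formal positive charge, and a double bond joins the two atoms. The other reactant, `[CH3:5]CON`, is ethoxyamine, an open chain of two carbons, an oxygen and a nitrogen. C5 is its methyl carbon, with three hydrogens, H5 among them, and a single bond to the methylene carbon. That methylene carbon carries the oxygen, and the oxygen carries the amino group at the end of the chain. C5 thus lies two bonds from the oxygen and three from the terminal nitrogen. The carbon-oxygen and nitrogen-oxygen bonds are drawn alike on both sides of the reaction, and the amino group on the oxygen stays as it is.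

Both new bonds end at C1, which takes up H5 and C5 in the same step, while C5-H5 breaks. At the saddle point, C1, C5 and H5 form a ring of three atoms, and C1-N9 lies outside that ring. C1-N9 drops to a single bond. In the product, `[NH2:9][CH2:1][CH2:5]CON`, C1 bears two hydrogens, the former H5 being one of them, and links C5 to N9, which is now a neutral amino nitrogen; C5 keeps two hydrogens, and the formal charges are gone.

Electronic energies in the gas phase, barriers from the separated molecules; both levels on geometries from B3LYP-D3(BJ)/def2-SVP. 21.2 kcal/mol at B3LYP/def2-SVP, 16.8 kcal/mol at B3LYP-D3(BJ)/def2-SVP: this step's barrier moves by -4.4 kcal/mol between the two. The class's own record, 48 steps computed alike: a median move of -4.5 kcal/mol, eight of ten from -6.2 kcal/mol to -3.6 kcal/mol: this step lies inside that span. For a next step of this class computed alike: add the class's median to the barrier at B3LYP/def2-SVP and allow for 1.7 kcal/mol: in eight of ten or more of these steps the sum lay that near the barrier at B3LYP-D3(BJ)/def2-SVP. This step's own sum, 16.7 kcal/mol, misses its barrier at B3LYP-D3(BJ)/def2-SVP by 0.1 kcal/mol: within the allowance; taken as it is, the barrier at B3LYP/def2-SVP misses that at B3LYP-D3(BJ)/def2-SVP by 4.4 kcal/mol; this step is itself among the 48 steps counted.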